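Student: What exactly changes between the two sides of this step, atom by atom?

Tutor: Let us take the drawing slowly, `C[C:8]1(C)[O:9][CH:2]=[C:5]1c1ccc(F)cc1>>C[C:8](C)=[C:5](c1ccc(F)cc1)[CH:2]=[O:9]`, and read off the groups on the labelled atoms. C8 carries two methyl groups, C5 carries a para-fluorophenyl group, and C2 carries one hydrogen. The step drawn here, read from left to right, is a four-electron ring opening of a 2H-oxete. On the left stands a four-membered ring made of one oxygen and three carbons. Within it, O9 is bonded to C2 and to C8, C5 is bonded to C8, and the double bond joins C2 to C5. On the right that ring is gone: the molecule is an open-chain aldehyde with a carbon-carbon double bond next to its carbonyl group. Now the bonds themselves. O9-C8 breaks, and C8 and O9 have no bond between them on the product side. No bond forms between atoms that were unbonded on the left. C2-C5 drops to a single bond. O9-C2 rises to a double bond, which makes C2 the aldehyde carbon and O9 its oxygen. C5-C8 rises to a double bond. C5 now bears the aldehyde group, and C8 is the other end of the carbon-carbon double bond.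

The two levels differ in how the energy is computed, not in the structures: the geometries are those of B3LYP-D3(BJ)/def2-SVP; the comparison is of electronic energies in the gas phase; by reaction energy is meant the difference between the reactant and the product, each at its lowest located minimum. From B3LYP-D3(BJ)/def2-SVP to ωB97M-V/def2-TZVP this step's reaction energy goes from -19.3 kcal/mol to -16.8 kcal/mol, a shift of +2.5 kcal/mol. Within the class, over 319 counted steps, shifts run from +2.6 kcal/mol to +5.8 kcal/mol in eight cases of ten, with a median of +4.3 kcal/mol; this step, one of those counted, lies under that span. With a further step of this class in hand, the reaction energy at ωB97M-V/def2-TZVP is estimated as the one at B3LYP-D3(BJ)/def2-SVP plus 4.3 kcal/mol, usually to within 1.7 kcal/mol (how far that span reaches from its median); the margin tells how well the one level can stand in for the other in this class, not how accurate either is. This step by the rule: -19.3 kcal/mol plus 4.3 kcal/mol comes to -15.0 kcal/mol, against -16.8 kcal/mol at ωB97M-V/def2-TZVP, 1.8 kcal/mol away, outside the margin.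

How often such an estimate holds was counted on some computed cases of the class; for further cases it may hold less often.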